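As drawn, `CS[C:9]([O:6][C@@H:8](CCOC(C)=O)[CH2:5]C)=[S:1]>>CC(=O)OCC/[CH:8]=[CH:5]/C.CS[C:9](=[O:6])[SH:1]` has a methylthio group on the thiocarbonyl carbon C9, and on C8, the carbon next to O6, a chain of two methylene groups ending in an acetate ester. The step drawn here, read from left to right, is a Chugaev elimination. The reactant `C[CH2:5][C@H:8](CCOC(C)=O)[O:6][C:9](=[S:1])SC` is a xanthate ester: C9 bears S1 by a double bond and O6 by a single bond, and O6 links C9 to C8. C8 is a stereocentre with one hydrogen, and its neighbour C5 carries a methyl group, H5 and one further hydrogen. Two molecules stand on the product side. The first, `C/[CH:5]=[CH:8]/CCOC(C)=O`, is an alkene with the acetate chain on C8 and the methyl group on C5, drawn trans across the double bond. The second, `CS[C:9](=[O:6])[SH:1]`, has O6 double-bonded to C9, the methylthio group on C9, and S1 as a thiol sulfur carrying the former H5. The new bond is H5-S1, as H5 passes from C5 to S1. H5-C5 and C8-O6 break. C5-C8 rises to a double bond, O6-C9 rises to a double bond, and C9-S1 drops to a single bond. At the transition state the reacting atoms form a ring of six atoms. The geometries come from B3LYP-D3(BJ)/def2-SVP and stay the same at both levels; the comparison is of electronic energies in the gas phase; each reaction energy is taken between the separate, relaxed molecules of the two sides. This step's reaction energy reads 15.9 kcal/mol at B3LYP-D3(BJ)/def2-SVP and 13.4 kcal/mol at ωB97M-V/def2-TZVP; that is a shift of -2.5 kcal/mol. Over 224 counted steps of this class, the median shift is -2.2 kcal/mol and eight of ten fall between -3.4 kcal/mol and -0.6 kcal/mol; this step, one of those counted, lies inside that span. On a further step of the class, the class's rule gives that step's reaction energy at ωB97M-V/def2-TZVP as the one at B3LYP-D3(BJ)/def2-SVP less 2.2 kcal/mol; 1.6 kcal/mol is the margin, that span's farthest reach from its median; what the margin covers is the shift's spread among the counted steps, not the error of either level; a margin of more than half the median (1.6 kcal/mol on 2.2 kcal/mol) leaves the sign of the shift settled in eight cases of ten and its size open between -3.4 kcal/mol and -0.6 kcal/mol: what carries over is which way, not how far. For this step the rule yields 15.9 kcal/mol less 2.2 kcal/mol, that is 13.7 kcal/mol; the calculation at ωB97M-V/def2-TZVP has 13.4 kcal/mol, a gap of 0.3 kcal/mol, inside the margin; if the 2.2 kcal/mol is left out, the gap comes to 2.5 kcal/mol.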